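In `CS[C:5]#[CH:8].C[BH:6]C>>CS/[CH:5]=[CH:8]/[B:6](C)C`, the bonds to be made are C8-B6 and C5-H6, and the bond to be broken is B6-H6. The step drawn here, read from left to right, is a hydroboration of an alkyne by a free monomeric borane, boron and hydrogen adding to one side over four centres. The alkyne on the left is a terminal one: C8 is the end carbon, with a hydrogen of its own, and C5 is the inner carbon, which bears a methylthio group through sulfur. Its partner is dimethylborane, in which B6 holds two methyl groups and H6. The right side has a single molecule, an alkene that bears a sulfur group at one carbon and a boron group at the other. Boron is attached at the end carbon of the former alkyne, and H6 at the carbon that bears sulfur. C8-C5, drawn as a triple bond in the alkyne, is drawn as a double bond in the product. Across that double bond, the drawing places B6 and H6 cis to each other, and the sulfur on C5 trans to B6. In this class two molecules become one; for both reaction energies the reactant side's energy is taken off the product side's: a difference between the separate, relaxed molecules of the two sides; the geometries, the harmonic frequencies and the energies all come from one level, B3LYP-D3(BJ)/def2-SVP in the gas phase. The correction of this step is +4.8 kcal/mol: its reaction energy is -61.1 kcal/mol in electronic energy and -56.3 kcal/mol with zero-point energy. Every vibration keeps some energy even at absolute zero, its zero-point energy; where two molecules join, part of their translation and rotation turns into new vibrations, which add to the product side's zero-point energy. Over all 22,029 computed steps in which two molecules become one, whatever their class, none larger than 28 non-hydrogen atoms, +4.5 kcal/mol is the median correction, and from +3.4 kcal/mol to +5.6 kcal/mol lie four in five; where no class is known, add 4.5 kcal/mol to the electronic reaction energy and keep a margin of 1.1 kcal/mol. That margin comes from the classes counted, most of them cycloadditions, and holds less often outside them. In this class by itself 104 steps are counted: a median correction of +4.4 kcal/mol, with four in five from +3.8 kcal/mol to +4.6 kcal/mol; this step's own correction lies over that range. The class's rule gives a further step's reaction energy with zero-point energy as its electronic reaction energy plus 4.4 kcal/mol, give or take 0.6 kcal/mol (how far that range reaches from its median); a margin here is on the correction alone, not on the reaction energy's own accuracy. This step by the coarser rule: -56.6 kcal/mol, against -56.3 kcal/mol from the calculation, a gap of 0.3 kcal/mol, inside that rule's margin of 1.1 kcal/mol. With the class's median instead, -61.1 kcal/mol plus 4.4 kcal/mol makes -56.7 kcal/mol, 0.4 kcal/mol away from the computed -56.3 kcal/mol, inside the class's margin of 0.6 kcal/mol; of the two the rule by the count of molecules lands nearer; since the class's margin is the longer side of the class's range, a step beyond the end nearer the median can still lie inside that margin.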